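What happens, bond by bond, when this ring comes apart: `C[C@:7]1(C(F)(F)F)[CH2:4][C:5](=O)[CH2:8]1>>C[C:7](C(F)(F)F)=[CH2:8].O=[C:5]=[CH2:4]`?

Take it from the drawing, the way you would at your desk. Two bonds have to break: C4-C7 and C8-C5. No bond forms between atoms that were apart. C4-C5 rises to a double bond, and C7-C8 rises to a double bond.

Now look at what sits around those bonds. The reactant is a four-membered ring with a ketone in it. C5 carries the carbonyl oxygen, C4 and C8 are the methylene carbons beside it, and C7 bears a methyl group and a trifluoromethyl group. C4 leaves with C5 as the ketene `C=C=O`, and C8 stays on C7 in the alkene `C=C(C)C(F)(F)F`.

The step drawn here, read from left to right, is a [2+2] cycloreversion of a cyclobutanone to a ketene and an alkene.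

Notice what each breaking bond joins. C4-C7 links a methylene carbon to the carbon with the two substituents, and C8-C5 links a methylene carbon to the carbonyl carbon. So the two bonds differ in kind. Do they go in one event, or does the path stop at an intermediate? And which gives way first?

Start with the geometry. The optimised ring has C4-C7 at 1.56 Å at the reactant end of the path and C8-C5 at 1.53 Å. The saddle point shows 2.57 Å for C4-C7 and 1.76 Å for C8-C5 at the transition state.

To judge each bond, note that by bond order is meant the Wiberg bond order in the IAO basis, by charge the IAO charge, at B3LYP-D3(BJ)/def2-SVP. At that same point the calculation has C4-C7 with a bond order of 0.28 at the transition state and C8-C5 with a bond order of 0.61. The two ring bonds headed for double-bond character carry C4-C5 with a bond order of 1.42 and C7-C8 with a bond order of 1.28.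

How far has each breaking bond come? C4-C7 has made 71% of its change in bond order, while C8-C5 has made 36% of its change in bond order. That settles your question of sequence: along the path C8-C5 lags behind C4-C7, with a synchronicity of 0.68 at the transition state. The path has a single stage. And where does the saddle point lie between the two ends? On average the two breaking bonds stand at 54% of their change in bond order at the transition state, and this is a central transition state.

Does the carbon at the methylene end of the stretched C4-C7 bond pick up charge? The calculation has a charge of -0.32 e on C4 at the reactant end of the path and a charge of -0.40 e on C4 at the transition state. At the other end of that bond there is a charge of 0.00 e on C7 at the reactant end of the path and a charge of 0.07 e on C7 at the transition state.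

Only now comes the height. The level is ωB97M-V/def2-TZVP//B3LYP-D3(BJ)/def2-SVP in the gas phase, the energies are given in free energy (low modes after Grimme, 1 M) and a barrier is counted from the reactant at its lowest located minimum, unless something else is named. The ring has to cross a 61.0 kcal/mol barrier at ωB97M-V/def2-TZVP//B3LYP-D3(BJ)/def2-SVP in the gas phase, in free energy (low modes after Grimme, 1 M), above the reactant at its lowest located minimum.

What does a surrounding continuum do to that height? The barrier, counted from the reactant at its lowest located minimum, falls by 2.1 kcal/mol on the way from the gas phase into a conductor-like polarizable continuum model of acetonitrile, at B3LYP-D3(BJ)/def2-SVP, in electronic energy.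

And where does the step end? The two products close it with a reaction energy of 13.2 kcal/mol at ωB97M-V/def2-TZVP//B3LYP-D3(BJ)/def2-SVP in the gas phase, in free energy (low modes after Grimme, 1 M), between the separate, relaxed molecules of the two sides.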